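`C[C:1]#[N+:8][CH2-:5].C[C:3]#[C:4]c1cccc(Cl)c1`

Bonds to make: C1-C4 and C5-C3, both read straight off `C[C:1]#[N+:8][CH2-:5].C[C:3]#[C:4]c1cccc(Cl)c1>>C[C:1]1=[N:8][CH2:5][C:3](C)=[C:4]1c1cccc(Cl)c1`. The step drawn here, read from left to right, is a 1,3-dipolar cycloaddition of a nitrile ylide to an alkyne. On the left stands the ylide `[CH2-:5][N+:8]#[C:1]C`: a methyl group on C1, a triple bond from C1 to N8, and N8 joined to the methylene end C5. N8 carries the formal plus charge, C5 the formal minus charge. Its partner is the alkyne `C[C:3]#[C:4]c1cccc(Cl)c1`, with the triple bond C4-C3, a methyl group on C3 and a chlorophenyl ring on C4, the chlorine meta to the ring carbon bound to C4. On the right is one neutral molecule, `C[C:1]1=[N:8][CH2:5][C:3](C)=[C:4]1c1cccc(Cl)c1`, with a five-membered ring made of C1, N8, C5, C3 and C4. No bond is drawn as broken. C1, with its methyl group, now has a double bond to N8. C4-C3 is a double bond in the product, with the chlorophenyl ring on C4 and the methyl group on C3. C5 is a ring methylene between N8 and C3, and both formal charges are gone.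

All energies are electronic energies in the gas phase; a reaction energy is the difference between the separate, relaxed molecules of the two sides; one set of geometries, optimised at B3LYP-D3(BJ)/def2-SVP, serves both levels. The reaction energy of this step is -90.1 kcal/mol at B3LYP-D3(BJ)/def2-SVP, -95.0 kcal/mol at ωB97M-V/def2-TZVP: a shift of -4.9 kcal/mol. For this class (296 counted steps), the median shift is -2.9 kcal/mol and eight of ten fall between -4.5 kcal/mol and -2.2 kcal/mol; among those counted, this step lies under that span. For a further step of this class, take 2.9 kcal/mol off the value at B3LYP-D3(BJ)/def2-SVP, and the result estimates that step's reaction energy at ωB97M-V/def2-TZVP, with a margin of 1.6 kcal/mol, that span's farthest reach from its median; the margin tells how well the one level can stand in for the other in this class, not how accurate either is. For this step the rule yields -90.1 kcal/mol less 2.9 kcal/mol, that is -93.0 kcal/mol, where ωB97M-V/def2-TZVP gives -95.0 kcal/mol; the difference, 2.0 kcal/mol, is outside the margin.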